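`N#C[C:7]1=[C:5](C#N)[C@:8]2(c3cccc(F)c3)[CH:4]=[CH:10][C@H:6]1[CH2:1][CH2:11]2`

I start with what is drawn. C8 carries the fluorophenyl group. C5 and C7 each carry a cyano group. C5 is bonded to C8, and C7 is bonded to C6. C6 carries one hydrogen. C1 and C11 form the saturated two-carbon bridge between C6 and C8.

Now I write the step down: `N#C[C:7]1=[C:5](C#N)[C@:8]2(c3cccc(F)c3)[CH:4]=[CH:10][C@H:6]1[CH2:1][CH2:11]2>>N#C[c:7]1[c:5](C#N)[c:8](-c2cccc(F)c2)[cH:4][cH:10][cH:6]1.[CH2:1]=[CH2:11]`. As drawn, from left to right, this step is a retro-Diels-Alder loss of an alkene from a bicyclooctadiene to an arene.

I commit to the bonds. C8-C11 breaks and C6-C1 breaks. C1-C11 rises to a double bond, and the bridge leaves as `C=C`. The ring carbons C4, C5, C6, C7, C8 and C10 remain as the benzene ring of `N#Cc1cccc(-c2cccc(F)c2)c1C#N`.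

The forecaster reasoned that the new benzene ring would pull the step forward. The forecaster argued that the two new pi bonds would be weaker than the two lost single bonds. The forecaster assumed that electronic energy would get no credit for one molecule becoming two. From the structures one would then expect products ending below the reactant. The forecaster reasoned that both single bonds would have to stretch before the ring paid anything back. It expected that stretching to cost the step dearly.

How high is the saddle point? I need a convention first. Unless something else is named, an energy here is an electronic energy at ωB97M-V/def2-TZVP on geometries from B3LYP-D3(BJ)/def2-SVP in the gas phase, and a barrier is counted from the reactant at its lowest located minimum. For this step the calculation gives a 35.3 kcal/mol barrier in electronic energy above the reactant at its lowest located minimum at ωB97M-V/def2-TZVP//B3LYP-D3(BJ)/def2-SVP in the gas phase. The blind forecast of 37.0 kcal/mol for the barrier in electronic energy above the reactant at its lowest located minimum at ωB97M-V/def2-TZVP//B3LYP-D3(BJ)/def2-SVP in the gas phase lies 1.7 kcal/mol over the calculated value and counts as a hit.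

Next I keep the structures and swap the method. Keeping the structures of the saddle point and of the minima on both sides as B3LYP-D3(BJ)/def2-SVP gave them, the barrier in electronic energy above the reactant at its lowest located minimum in the gas phase is 28.4 kcal/mol at B3LYP-D3(BJ)/def2-SVP, 25.9 kcal/mol at B3LYP-D3(BJ)/def2-TZVP, 31.9 kcal/mol at M06-2X/def2-TZVP, 35.8 kcal/mol at ωB97X-D/6-311+G(d,p) and 35.3 kcal/mol at ωB97M-V/def2-TZVP. I take the shifts one at a time. With the basis alone changed, going from B3LYP-D3(BJ)/def2-SVP to B3LYP-D3(BJ)/def2-TZVP//B3LYP-D3(BJ)/def2-SVP, in electronic energy in the gas phase, lowers the barrier, counted from the reactant at its lowest located minimum, by 2.5 kcal/mol. For the second functional, going from B3LYP-D3(BJ)/def2-SVP to M06-2X/def2-TZVP//B3LYP-D3(BJ)/def2-SVP, in electronic energy in the gas phase, raises the barrier, counted from the reactant at its lowest located minimum, by 3.5 kcal/mol. For the third, going from B3LYP-D3(BJ)/def2-SVP to ωB97X-D/6-311+G(d,p)//B3LYP-D3(BJ)/def2-SVP, in electronic energy in the gas phase, raises the barrier, counted from the reactant at its lowest located minimum, by 7.4 kcal/mol.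

Continuum media come last. For the first one, going from the gas phase to a conductor-like polarizable continuum model of acetonitrile at B3LYP-D3(BJ)/def2-SVP, in electronic energy, moves the barrier, counted from the reactant at its lowest located minimum, by 1.0 kcal/mol, which counts as about the same. For the second, going from the gas phase to the SMD (solvation model based on density) continuum model of acetonitrile at B3LYP-D3(BJ)/def2-SVP, in electronic energy, moves the barrier, counted from the reactant at its lowest located minimum, by 0.5 kcal/mol, which counts as about the same. For the third, going from the gas phase to a conductor-like polarizable continuum model of toluene at B3LYP-D3(BJ)/def2-SVP, in electronic energy, moves the barrier, counted from the reactant at its lowest located minimum, by 0.5 kcal/mol, which counts as about the same. For the fourth, going from the gas phase to the SMD (solvation model based on density) continuum model of toluene at B3LYP-D3(BJ)/def2-SVP, in electronic energy, moves the barrier, counted from the reactant at its lowest located minimum, by 0.1 kcal/mol, which counts as about the same.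

Now I ask where the step leads. The path ends with a -0.3 kcal/mol reaction energy in electronic energy between the minima at the two ends of the path at ωB97M-V/def2-TZVP//B3LYP-D3(BJ)/def2-SVP in the gas phase. Its two ends also carry a -5.2 kcal/mol reaction energy in electronic energy between the minima at the two ends of the path at B3LYP-D3(BJ)/def2-SVP in the gas phase. The products have a 3.5 kcal/mol reaction energy in electronic energy between the separate, relaxed molecules of the two sides at ωB97M-V/def2-TZVP//B3LYP-D3(BJ)/def2-SVP in the gas phase. The blind forecast of -7.0 kcal/mol for the reaction energy in electronic energy between the separate, relaxed molecules of the two sides at ωB97M-V/def2-TZVP//B3LYP-D3(BJ)/def2-SVP in the gas phase lies 10.5 kcal/mol under the calculated value.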